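`CS(=O)(=O)[C:6]([CH:8]=[CH2:9])=[CH2:2].O=[N+]([O-])[CH:5]=[CH2:7]>>CS(=O)(=O)[C:6]1=[CH:8][CH2:9][C@H:5]([N+](=O)[O-])[CH2:7][CH2:2]1`

`C1CC1[C:6]([CH:8]=[CH2:9])=[CH2:2].O=[N+]([O-])[CH:5]=[CH2:7]>>O=[N+]([O-])[C@H:5]1[CH2:9][CH:8]=[C:6](C2CC2)[CH2:2][CH2:7]1`

Each of the two reactions drawn here, read from left to right, is a Diels-Alder reaction.

One group separates the two structures: the methylsulfonyl member carries a methylsulfonyl group on C6, where the cyclopropyl member carries a cyclopropyl group. The methylsulfonyl group is bound to C6 through its sulfur atom, which also holds two oxygen atoms and a methyl group; the cyclopropyl group is bound through one carbon of a three-membered ring. The rest of the drawing is common to both members. In each, the diene is a chain of four carbons, C2, C6, C8 and C9, with double bonds between C2 and C6 and between C8 and C9. Its partner is nitroethene, whose double bond joins C5, the carbon bearing the nitro group, to the methylene carbon C7. Two bonds form, C9-C5 and C2-C7, and as drawn no bond breaks. C9-C8, C6-C2 and C5-C7 each drop to a single bond, and C8-C6 rises to a double bond. The varied group stands on an inner carbon of the diene: C6 forms no new bond but is directly bonded to C2, which does. Each product is a cyclohexene, its six-membered ring made up of C2, C6, C8, C9, C5 and C7, with the ring double bond between C6 and C8, the varied group on C6 and the nitro group on C5.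

The numbers compared are electronic energies in the gas phase; both levels use one set of geometries, optimised at B3LYP-D3(BJ)/def2-SVP; which barrier is the lower is said only for gaps over 1.0 kcal/mol; the zero of both barriers is the separated molecules.

For the methylsulfonyl member the barrier at B3LYP-D3(BJ)/def2-SVP is 5.9 kcal/mol, for the cyclopropyl member it is 6.6 kcal/mol; with 0.7 kcal/mol between the two, the barriers are too close to call.

The methylsulfonyl member's barrier stands at 13.0 kcal/mol and the cyclopropyl member's at 14.3 kcal/mol at ωB97M-V/def2-TZVP; the methylsulfonyl member's is the lower by 1.3 kcal/mol.

The methylsulfonyl member's barrier moves by +7.1 kcal/mol from B3LYP-D3(BJ)/def2-SVP to ωB97M-V/def2-TZVP, the cyclopropyl member's by +7.7 kcal/mol; the cyclopropyl member's barrier less the methylsulfonyl member's makes a gap of +0.7 kcal/mol before the change and of +1.3 kcal/mol after, a move of 0.6 kcal/mol.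

Taking the counted pairs of the class together, 3,504 pairs of 3,747 reactions, the median size of a barrier's move is 6.8 kcal/mol, that of a gap's move 0.4 kcal/mol; 0.8 kcal/mol or less is the move of eight gaps in ten; of the 2,050 pairs whose gap is called at B3LYP-D3(BJ)/def2-SVP, the order at ωB97M-V/def2-TZVP is the same in 1,708, the reverse in 3 and too close to call in 339; this pair is one of those counted.

With a further pair of the class in view, carry the gap over from B3LYP-D3(BJ)/def2-SVP to ωB97M-V/def2-TZVP unchanged and allow 0.8 kcal/mol, which covers eight cases of ten; the barriers themselves move at least twice as far: 6.8 kcal/mol in the median against 0.4 kcal/mol; the 0.8 kcal/mol comes from the spread of the gaps' moves and says nothing of the error of either level.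

The gap of this pair moves by 0.6 kcal/mol, which lies within the 0.8 kcal/mol that covers eight cases of ten; and an order that cannot be called at B3LYP-D3(BJ)/def2-SVP is called at ωB97M-V/def2-TZVP: the lower barrier is the methylsulfonyl member's.

How often such an estimate holds was counted on some computed cases of the class; for further cases it may hold less often.

Each member's transition state is the exo one; the endo paths are not compared here.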